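`CC(C)(C)[N+:2](=[CH2:9])[O-:8].NC(=O)[CH:5]=[CH2:4]`

How high is the barrier of this step, and how far does the number differ from one level of theory to another?

Let us take it slowly and begin with the ring of the reacting atoms at the saddle point: five atoms, N2, C9, C5, C4 and O8. The reaction as drawn is `CC(C)(C)[N+:2](=[CH2:9])[O-:8].NC(=O)[CH:5]=[CH2:4]>>CC(C)(C)[N:2]1[CH2:9][C@H:5](C(N)=O)[CH2:4][O:8]1`. As drawn, from left to right, this step is a 1,3-dipolar cycloaddition of a nitrone to an alkene.

Read the left side with care. N2 carries a tert-butyl group and a positive charge, has a double bond to C9 and a single bond to O8, and O8 bears the negative charge. In the second molecule C5 and C4 share a double bond, and C5 carries the carbamoyl group. Two bonds form, C9-C5 and O8-C4. C9-N2 drops to a single bond, and C5-C4 drops to a single bond. The product is a five-membered ring of N2, C9, C5, C4 and O8, with the tert-butyl group on N2 and the carbamoyl group on C5. The saddle point is endo, with the carbonyl of the carbamoyl group s-cis to the reacting C5-C4 double bond.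

The saddle point and the minima on both sides were optimised at B3LYP-D3(BJ)/def2-SVP. Every other level here is a single point on those geometries. So there are three questions for you to keep in mind. How high is the barrier at the level of the geometries? What does it come to from each of the two starting points? And what do the other levels give?

Unless something else is named, an energy here is an electronic energy at B3LYP-D3(BJ)/def2-SVP in the gas phase and a barrier is counted from the separated molecules. In the calculation the step has a 1.4 kcal/mol barrier above the separated molecules, in electronic energy at B3LYP-D3(BJ)/def2-SVP in the gas phase. The second starting point gives an 11.6 kcal/mol barrier above the complex of the two partners, in electronic energy at B3LYP-D3(BJ)/def2-SVP in the gas phase. Counted from the complex of the two partners the barrier in electronic energy at B3LYP-D3(BJ)/def2-SVP in the gas phase is 10.2 kcal/mol higher than counted from the separated molecules. The depth of the complex is no sharp number here: in a double-zeta basis close partners borrow each other's basis functions, and that lowers both the complex and the transition state by a few kcal/mol against the separated molecules. Between the two sides of the reaction the calculation has a -31.7 kcal/mol reaction energy between the separate, relaxed molecules of the two sides, in electronic energy at B3LYP-D3(BJ)/def2-SVP in the gas phase.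

Now take the next basis set. What does this level make of the same saddle point? The step has a 1.1 kcal/mol barrier above the separated molecules, in electronic energy at B3LYP-D3(BJ)/6-31G(d)//B3LYP-D3(BJ)/def2-SVP in the gas phase. From the other starting point it has a 10.8 kcal/mol barrier above the complex of the two partners, in electronic energy at B3LYP-D3(BJ)/6-31G(d)//B3LYP-D3(BJ)/def2-SVP in the gas phase. For the two sides the calculation has a -33.1 kcal/mol reaction energy between the separate, relaxed molecules of the two sides, in electronic energy at B3LYP-D3(BJ)/6-31G(d)//B3LYP-D3(BJ)/def2-SVP in the gas phase. Going from B3LYP-D3(BJ)/def2-SVP to B3LYP-D3(BJ)/6-31G(d)//B3LYP-D3(BJ)/def2-SVP, in electronic energy in the gas phase, moves the barrier, counted from the separated molecules, by 0.3 kcal/mol: the two values count as about the same.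

A different functional comes next. What does this level give for the step? The calculation has a 3.2 kcal/mol barrier above the separated molecules, in electronic energy at ωB97X-D/def2-SVP//B3LYP-D3(BJ)/def2-SVP in the gas phase. For the two sides it has a -38.3 kcal/mol reaction energy between the separate, relaxed molecules of the two sides, in electronic energy at ωB97X-D/def2-SVP//B3LYP-D3(BJ)/def2-SVP in the gas phase. Going from B3LYP-D3(BJ)/def2-SVP to ωB97X-D/def2-SVP//B3LYP-D3(BJ)/def2-SVP, in electronic energy in the gas phase, raises the barrier, counted from the separated molecules, by 1.8 kcal/mol. Outside that comparison, ωB97M-V/def2-TZVP, which benchmarks usually find more accurate, gives this step a barrier of 6.8 kcal/mol above the separated molecules and a reaction energy of -34.5 kcal/mol on the same geometries.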